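Let us put on the board what the forecaster could see: the two reactants, `C[C:5](O)=[C:8](C)C` and `N[CH:9]=[O:1]`, the product `C[C:5]1(O)[CH:9](N)[O:1][C:8]1(C)C`, and the list of bonds that change. No number of any calculation was in view. From the drawings we read that C5 carries a methyl group and a hydroxyl group, C8 carries two methyl groups, and C9 carries the amino group and is doubly bonded to O1. C5-C9 forms and C8-O1 forms, while C5-C8 drops to a single bond and C9-O1 drops to a single bond. The product holds a ring of four atoms, an oxetane.

Now the reasoning from the structures alone. The forecaster reasoned that a closure of four centres has poor orbital overlap, and that the arrangement would have to twist to avoid it. It thought that C8 should be the nucleophilic end of the enol, whereas the bond from C8 would go to oxygen. To the forecaster that pairing was electronically mismatched, and it expected no help from the substituents. The forecaster argued that the amino group would feed electron density into the carbonyl group, so that the carbon-oxygen double bond would be stiffer to break. It also expected the small ring of the product to give the step no thermodynamic pull. From all this the barrier was expected to be high. For the geometry, the forecaster pictured both new bonds as partly made. It reasoned that carbon-carbon bonding would build up earlier under mismatched polarities, so the carbon-carbon contact should be the shorter of the two. With the ring thought to be roughly midstream, the guessed look of the transition state was central.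

The RGD1 data set gives the saddle point and the energies: electronic energies at B3LYP-D3/TZVP in the gas phase, each side as the set optimised it, each molecule on its own. Ours, on the set's geometries, are the bond orders (Wiberg, IAO basis) and the IAO charges, at B3LYP-D3(BJ)/def2-SVP. The set assigned the saddle point to this reaction with a trained classifier, and it reports no path followed from it at a DFT level.

We take the geometry before the energies. At the carbon-carbon contact the optimised saddle point has a C5-C9 distance of 1.77 Å at the transition state. On that distance, the forecast of 2.05 Å for C5-C9 came out 0.28 Å too long. The carbon-oxygen contact comes next, and here we find a C8-O1 distance of 2.23 Å. The forecast of 2.15 Å for C8-O1 came out 0.08 Å too short, which counts as a hit.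

The bond orders describe the same picture in another currency: the bond order of C5-C9 at the transition state, 0.60, is larger than that of C8-O1, 0.28. The two former double bonds appear as C5-C8 with a bond order of 1.15 at the transition state and C9-O1 with a bond order of 1.23. Expressed as shares of the change between reactants and product, C5-C9 stands at 65% of its change in bond order, and C8-O1 stands at 31% of its change in bond order. Over the pair, on average the two forming bonds stand at 48% of their change in bond order. As to the look of the saddle point, the blind forecast that the transition state would be central holds: the transition state is central.

Then the energies. For the two sides we write down a 9.0 kcal/mol reaction energy. The way back has a reverse barrier above the product that comes to 45.8 kcal/mol. In the forward direction the data set gives a barrier above the separate reactants that comes to 54.8 kcal/mol. Against that height, the blind forecast of 42.0 kcal/mol for the barrier came out 12.8 kcal/mol too low.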